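`[H]/N=[C:7]1/[N:6]=[CH:2]NC[N:1]1C`

The bonds change in a ring of four atoms at the saddle point, N1, C2, N6 and C7, and the reaction as drawn is `[H]/N=[C:7]1/[N:6]=[CH:2]NC[N:1]1C>>C[N:1]1CN[CH:2]1[N:6]=[C:7]=N`. A carbon-nitrogen bond forms, a carbon-nitrogen bond breaks, a carbon-nitrogen single bond becomes a double bond and a carbon-nitrogen double bond becomes a single bond: this step and the other members of its class, steps that start from one molecule, taken from a public data set and computed anew, share this pattern of bonds. In the steps of one class the same bonds change and the same ones share an atom; the members have at most 10 non-hydrogen atoms. Start with the reactant, one six-membered ring of three nitrogens and three carbons. Reading round from N1: C7, N6, C2, a nitrogen carrying one hydrogen, a methylene carbon, back to N1. N1 carries the methyl group. C7 is bonded to N1 and N6 by single bonds and carries an imino group outside the ring, its nitrogen bearing one hydrogen. C2 has one hydrogen and a double bond to N6. Now the changes, as drawn: N1-C7 breaks and N1-C2 forms. C2-N6 drops to a single bond, and C7-N6 rises to a double bond. What is new in the product is a four-membered ring: N1, the methylene carbon, the nitrogen with its hydrogen, and C2. C2 is now a saturated ring carbon, bearing one hydrogen and N6 as its substituent. C7 stands outside any ring, with two double bonds, one to N6 and one to the imino nitrogen. The two barriers told here count from the minimum at the reactant end of the path; in this class one molecule passes through the saddle point; all at B3LYP-D3(BJ)/def2-SVP in the gas phase, the geometries and harmonic frequencies too. Zero-point energy is what a molecule's vibrations keep at absolute zero; a barrier takes in its change from starting point to saddle point. The electronic barrier of this step, 71.8 kcal/mol, becomes 69.4 kcal/mol with zero-point energy: the correction amounts to -2.4 kcal/mol. Among 99 steps of this class the correction runs from -2.5 kcal/mol to -0.8 kcal/mol in four cases of five, with -1.6 kcal/mol as its median; the step told here lies inside that range. With only the electronic barrier of a further step in hand: take off 1.6 kcal/mol, keep 0.9 kcal/mol as margin; at least four of five counted steps lay inside. Tried on this step: 71.8 kcal/mol with 1.6 kcal/mol taken off comes to 70.2 kcal/mol; the calculation gives 69.4 kcal/mol: 0.8 kcal/mol off, inside the margin.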